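`N#CC[N:3]=[N+:9]=[N-:7].CCO[C:4]#[CH:2]`

How far along its path does the saddle point of this step lie, how does that go with the reaction energy, and does the step go with its class?

The ring of atoms in which the bonds change, five atoms at the saddle point, consists of N3, N9 and N7 from one molecule and C4 and C2 from the other in the reaction `N#CC[N:3]=[N+:9]=[N-:7].CCO[C:4]#[CH:2]>>CCO[c:4]1[n:3](CC#N)[n:9][n:7][cH:2]1`.

As drawn, from left to right, this step is a 1,3-dipolar cycloaddition of an azide to an alkyne.

The azide is `N#CC[N:3]=[N+:9]=[N-:7]`. Its three nitrogens form a chain: N3 carries the substituent, N9 stands in the middle with the formal positive charge, and N7 stands at the open end with the formal negative charge. The substituent on N3 is a cyanomethyl group, a methylene carbon joined to N3 with a cyano group on that carbon. The alkyne is `[CH:2]#[C:4]OCC`. Its triple bond is C4-C2. C4 carries an ethoxy group through the oxygen atom, and C2 carries one hydrogen.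

Two bonds form in this step. N3-C4 joins the substituted nitrogen of the azide to the alkyne carbon with the ethoxy group. N7-C2 joins the open end of the azide to the alkyne carbon with the hydrogen. No bond breaks as drawn, and every atom of both molecules ends up in the one product. Three bonds already present go down in bond order: N3-N9, N9-N7 and C4-C2. Each of these three still joins the same two atoms at the end of the step.

The product is `CCO[c:4]1[cH:2][n:7][n:9][n:3]1CC#N`. In it N3 is joined to N9, N9 to N7, N7 to C2, C2 to C4 and C4 to N3, so a ring closes. The cyanomethyl group stays on N3, the ethoxy group stays on C4 and the hydrogen stays on C2. At N3-C4 both atoms bear a group, the cyanomethyl group at the nitrogen end and the ethoxy group at the carbon end. At N7-C2 the carbon end bears the hydrogen, and N7 bears no group.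

Counted from the complex of the two partners, the energies are electronic, at B3LYP-D3(BJ)/def2-SVP in the gas phase; how far a bond has come is measured by the share made of its change in Wiberg bond order from end to end of the path. This step's barrier is 18.0 kcal/mol and its reaction energy -73.9 kcal/mol. At the saddle point N3-C4 measures 2.14 Å (bond order 0.26) and N7-C2 measures 2.29 Å (bond order 0.26). The 145 steps of its class, computed alike, have a median of 22% for how far the two forming bonds have come at the saddle point, and eight of ten lie between 21% and 24%; here it is 20% on the mean: this step lies at the lower edge of that span, within a point of its end. Up to a reaction energy of -66.6 kcal/mol, their median, these steps make up the more downhill half, with saddle points at a median of 21%; the other half at 22%: within a point of each other: in this class the two halves do not part; this step is of the more downhill half. Over 87 classes computed alike the classes' saddle points lie at a median of 27% in the most downhill third of the classes, by their median reaction energies (-107.9 kcal/mol to -31.5 kcal/mol), of 39% in the middle third and of 51% in the third at the uphill end (-9.5 kcal/mol to +39.7 kcal/mol); this step's class, at -66.6 kcal/mol, stands in the first third; for related steps textbooks know this direction, the more downhill the earlier the saddle point, as the Hammond postulate. Within 2 points of the median of this step's class: there lie eight of ten or more of its steps, and so much a next step of the class has to allow for.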